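`CCC[C:7](=O)[O:3]/[C:4](C)=[CH:9]\[C:6](CC)=[O:2]`

O2-C7 forms and O3-C7 breaks in this reaction: `CCC[C:7](=O)[O:3]/[C:4](C)=[CH:9]\[C:6](CC)=[O:2]>>CCC[C:7](=O)[O:2]/[C:6](CC)=[CH:9]\[C:4](C)=[O:3]`. The step drawn here, read from left to right, is a 1,5-shift of an acyl group between the two oxygens of an enol ester of a 1,3-dicarbonyl compound.

C7 is the carbonyl carbon of a butanoyl group: it bears its own carbonyl oxygen and a propyl chain, and in the reactant it is joined to O3. O3 links C7 to the enol carbon C4. C4 also bears a methyl group and is double-bonded to C9, a carbon with one hydrogen. C9 is joined by a single bond to C6, which bears an ethyl group and is double-bonded to O2, the ketone oxygen. As drawn, O3 and C6 stand on the same side of the C4-C9 double bond. The molecule is neutral and open-chain, with no ring anywhere in it.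

Four further bonds change their order across the chain of atoms between the two oxygens. C6-C9 rises to a double bond and C4-O3 rises to a double bond, while O2-C6 drops to a single bond and C9-C4 drops to a single bond. The propyl chain, the methyl group and the ethyl group stay where they are, and C7 keeps its own carbonyl oxygen on both sides of the arrow.

The product is again an enol ester. What is new in it is the butanoyl group on O2, the enol double bond between C6 and C9, and the ketone at C4. The ethyl group now stands on the enol carbon C6, and the methyl group on the ketone carbon C4.

Counted from the reactant at its lowest located minimum; in this class one molecule passes through the saddle point; all at B3LYP-D3(BJ)/def2-SVP in the gas phase, the geometries and harmonic frequencies too. Zero-point energy is what a molecule's vibrations keep at absolute zero; a barrier takes in its change from starting point to saddle point. 13.4 kcal/mol in electronic energy, 13.0 kcal/mol with zero-point energy: a correction of -0.4 kcal/mol. 213 reactions of the class are counted: their median correction is -0.5 kcal/mol, and four of five run from -0.9 kcal/mol to -0.3 kcal/mol. Taking 0.5 kcal/mol off the electronic barrier of each of these reactions gave the one with zero-point energy to within 0.4 kcal/mol in at least four cases in five: the margin to keep. Here: 12.9 kcal/mol with the median correction, 13.0 kcal/mol by the calculation: 0.1 kcal/mol apart, inside the margin.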